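`C[c:1]1[cH:9][cH:3]c(=O)o[cH:2]1.O=[N+]([O-])c1ccc([C:5]#[CH:4])cc1`

The bonds to make are C3-C5 and C2-C4, and the step as drawn is `C[c:1]1[cH:9][cH:3]c(=O)o[cH:2]1.O=[N+]([O-])c1ccc([C:5]#[CH:4])cc1>>C[C:1]1=[CH:9][C@H:3]2C(=O)O[C@@H:2]1[CH:4]=[C:5]2c1ccc([N+](=O)[O-])cc1`. Nothing in the drawing breaks outright. Inside the pyrone ring, C3-C9 drops to a single bond, C1-C2 drops to a single bond, and C9-C1 rises to a double bond. C5-C4 is a triple bond on the left and a double bond on the right. The methyl group stands on C1 and the nitrophenyl ring on C5. The step drawn here, read from left to right, is a Diels-Alder reaction of a 2-pyrone with an alkyne.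

So how high is the barrier of this step? And which barrier do you mean, given that one saddle point can be quoted as several numbers? Take them in turn. What follows is electronic energy at ωB97M-V/def2-TZVP on geometries from B3LYP-D3(BJ)/def2-SVP in the gas phase wherever nothing else is named, with each barrier counted from the separated molecules.

For the bare electronic energy the calculation gives a barrier of 22.3 kcal/mol in electronic energy above the separated molecules at ωB97M-V/def2-TZVP//B3LYP-D3(BJ)/def2-SVP in the gas phase. What happens with zero-point energy? You get a barrier of 22.6 kcal/mol in electronic energy with zero-point energy above the separated molecules at ωB97M-V/def2-TZVP//B3LYP-D3(BJ)/def2-SVP in the gas phase. Move on to enthalpy, and the step shows a barrier of 22.5 kcal/mol in enthalpy above the separated molecules at ωB97M-V/def2-TZVP//B3LYP-D3(BJ)/def2-SVP in the gas phase.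

Now free energy, which needs a reference state. A standard state fixes the concentration each species is taken to have: a set pressure for a gas, a set molarity for a dissolved species. With the harmonic treatment the step carries a barrier of 34.5 kcal/mol in free energy (harmonic, 1 atm) above the separated molecules at ωB97M-V/def2-TZVP//B3LYP-D3(BJ)/def2-SVP in the gas phase. Change the standard state and you read a barrier of 32.6 kcal/mol in free energy (harmonic, 1 M) above the separated molecules at ωB97M-V/def2-TZVP//B3LYP-D3(BJ)/def2-SVP in the gas phase. What about the low modes? Their treatment after Grimme brings a barrier of 36.0 kcal/mol in free energy (low modes after Grimme, 1 atm) above the separated molecules at ωB97M-V/def2-TZVP//B3LYP-D3(BJ)/def2-SVP in the gas phase. At the other standard state that becomes a barrier of 34.1 kcal/mol in free energy (low modes after Grimme, 1 M) above the separated molecules at ωB97M-V/def2-TZVP//B3LYP-D3(BJ)/def2-SVP in the gas phase.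

From where do you count? Two partners can start as separated molecules or as the complex they form. Counted from the complex of the two partners the barrier in electronic energy at B3LYP-D3(BJ)/def2-SVP in the gas phase is 7.4 kcal/mol higher than counted from the separated molecules. One caution: in a basis of this size each partner borrows the other's basis functions once the two are close, which lowers the complex and the transition state by a few kcal/mol against the separated molecules (basis-set superposition).

The second count carries a barrier of 27.8 kcal/mol in electronic energy above the complex of the two partners at ωB97M-V/def2-TZVP//B3LYP-D3(BJ)/def2-SVP in the gas phase. For enthalpy the step has a barrier of 26.6 kcal/mol in enthalpy above the complex of the two partners at ωB97M-V/def2-TZVP//B3LYP-D3(BJ)/def2-SVP in the gas phase. In free energy the same complex serves as the zero for a barrier of 29.7 kcal/mol in free energy (harmonic, 1 M) above the complex of the two partners at ωB97M-V/def2-TZVP//B3LYP-D3(BJ)/def2-SVP in the gas phase.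

Where does the path end? The path has a -31.4 kcal/mol reaction energy in electronic energy between the minima at the two ends of the path at B3LYP-D3(BJ)/def2-SVP in the gas phase. It also has a -35.6 kcal/mol reaction energy in electronic energy between the minima at the two ends of the path at ωB97M-V/def2-TZVP//B3LYP-D3(BJ)/def2-SVP in the gas phase.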